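`C[Si:8](C)(C)[N:5](c1ccc(F)cc1)[CH:6]=[O:1]`

Two bonds are on the board today: Si8-O1 has to form and Si8-N5 has to break. You can see both in the reaction as drawn: `C[Si:8](C)(C)[N:5](c1ccc(F)cc1)[CH:6]=[O:1]>>C[Si:8](C)(C)[O:1]/[CH:6]=[N:5]/c1ccc(F)cc1`. Write the two structures side by side and mark Si8, N5, C6 and O1 in each of them. What can you read off the left side? Si8 carries three methyl groups and is bonded to N5; N5 also carries C6 and a benzene ring with a fluorine atom para to N5; C6 bears one hydrogen and is doubly bonded to O1. And the right side? Si8 is bonded to O1 there, N5-C6 rises to a double bond, and C6-O1 drops to a single bond. Check the bookkeeping yourself: the three methyl groups stay on Si8, the ring stays on N5, and the hydrogen stays on C6.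

The step drawn here, read from left to right, is a 1,3-shift of a silyl group from nitrogen to oxygen.

Si8 leaves N5 and ends up on O1, and C6 stands between those two atoms on both sides of the arrow. You now have the structures; next come the conventions of the calculation. For everything that comes, note that the level is B3LYP-D3(BJ)/def2-SVP in the gas phase and the energies are given in electronic energy, unless something else is named; a barrier is counted from the minimum at the reactant end of the path. Also, bond orders are Wiberg bond orders in the IAO basis.

Keep your eye on Si8 and its two partners, O1 and N5. What are the distances from Si8 to those two atoms on the way? 26% into the stretch of the path in which the bonds change, the electronic energy at B3LYP-D3(BJ)/def2-SVP in the gas phase stands at 17.9 kcal/mol above the minimum at the reactant end of the path; Si8-O1 is 2.25 Å long (bond order 0.22), Si8-N5 is 1.98 Å long (0.57).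

Where does the transition state lie? The transition state lies at 40% of the stretch of the path in which the bonds change, and judged by how far the bond changes have come, the transition state is central. How high is it? The calculation finds a barrier in electronic energy above the minimum at the reactant end of the path at B3LYP-D3(BJ)/def2-SVP in the gas phase that comes to 20.3 kcal/mol. Next to that stands a barrier in electronic energy above the minimum at the reactant end of the path at ωB97M-V/def2-TZVP//B3LYP-D3(BJ)/def2-SVP in the gas phase that comes to 18.8 kcal/mol. Along the path the bonds change in one stage.

And on the other side of the transition state, what do Si8-O1 and Si8-N5 look like? 100% into the stretch of the path in which the bonds change, the electronic energy at B3LYP-D3(BJ)/def2-SVP in the gas phase stands at 8.1 kcal/mol above the minimum at the reactant end of the path; Si8-O1 is 1.76 Å long (bond order 0.66), Si8-N5 is 2.67 Å long (0.07). The point at 100% of that stretch is not the path's end: its energy stands 5.6 kcal/mol above the minimum at the product end of the path. The step comes with a reaction energy in electronic energy between the minima at the two ends of the path at B3LYP-D3(BJ)/def2-SVP in the gas phase that comes to 2.5 kcal/mol.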